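Bonds to track in `O=[C:4]1[O:5][CH2:1][C@H:7]1C(F)(F)F>>O=[C:4]=[O:5].FC(F)(F)[CH:7]=[CH2:1]`: C7-C4 and C1-O5 break. As drawn, from left to right, this step is a loss of carbon dioxide from a beta-lactone ([2+2] cycloreversion to an alkene). The reactant `O=[C:4]1[O:5][CH2:1][C@H:7]1C(F)(F)F` is a four-membered ring of C4, O5, C1 and C7, with C4 as the carbonyl carbon bearing the oxygen outside the ring. C1 is a methylene carbon between O5 and C7. C7 carries one hydrogen and the trifluoromethyl group, and it is the one stereocentre as drawn. On the right stand two separate molecules, and each bonded pair of heavy atoms in them is bonded on the left too. The alkene `[CH2:1]=[CH:7]C(F)(F)F` holds C7 and C1, and C7-C1 rises to a double bond. Neither alkene carbon is a stereocentre. Carbon dioxide, `O=[C:4]=[O:5]`, holds C4 and O5, and O5-C4 rises to a double bond. One set of geometries, optimised at B3LYP-D3(BJ)/def2-SVP, serves both levels; a reaction energy is the difference between the separate, relaxed molecules of the two sides; the comparison is of electronic energies in the gas phase. From B3LYP-D3(BJ)/def2-SVP to ωB97M-V/def2-TZVP this step's reaction energy goes from -11.6 kcal/mol to -12.0 kcal/mol: a shift of -0.4 kcal/mol. Over 172 counted steps of this class, the same change of level shifts the reaction energy by +1.2 kcal/mol in the median, by +0.3 kcal/mol to +1.7 kcal/mol in eight of ten; this step, one of those counted, lies under that span. For a further step in this class, the estimate of the reaction energy at ωB97M-V/def2-TZVP is the value at B3LYP-D3(BJ)/def2-SVP plus 1.2 kcal/mol, allowing 0.9 kcal/mol, as far as that span reaches from the median; such a margin covers the move from one level to the other and says nothing of the error left at the second. On this step: -11.6 kcal/mol plus 1.2 kcal/mol gives -10.4 kcal/mol; the value computed at ωB97M-V/def2-TZVP is -12.0 kcal/mol, a gap of 1.6 kcal/mol, outside the margin.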